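The ring of atoms in which the bonds change can be read from the reaction `CS(=O)(=O)[N:4]=[N+:5]=[N-:7].CO/[CH:1]=[CH:2]/C>>CO[C@@H:1]1[N:4](S(C)(=O)=O)[N:5]=[N:7][C@H:2]1C`. At the saddle point, C1, C2, N4, N5 and N7 form a ring of five atoms. As drawn, from left to right, this step is a 1,3-dipolar cycloaddition of an azide to an alkene. In the azide on the left, N4 carries the methanesulfonyl group, N5 is the middle nitrogen with the formal positive charge, and N7 is the terminal nitrogen with the formal negative charge. In the alkene, C1 carries the methoxy group and C2 the methyl group, and these two groups stand trans across the double bond as drawn. Two bonds form, N4-C1 and N7-C2. C1-C2 drops to a single bond, and N4-N5 drops to a single bond. The product as drawn is a five-membered ring in which N4 keeps the methanesulfonyl group, while C1 and C2 are both stereocentres.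

The saddle point and the minima on both sides were optimised at B3LYP-D3(BJ)/def2-SVP. Two further levels, M06-2X/def2-TZVP and ωB97X-D/6-311+G(d,p), enter as single points on those geometries. How far does the barrier differ from level to level? How high is it at each one? What energy separates the two sides of the equation? The level is B3LYP-D3(BJ)/def2-SVP in the gas phase, the energies are given in electronic energy and a barrier is counted from the separated molecules, unless something else is named. The differences come first. In the calculation, with B3LYP-D3(BJ)/def2-SVP as the reference, M06-2X/def2-TZVP//B3LYP-D3(BJ)/def2-SVP gives a barrier, counted from the separated molecules, that is 10.1 kcal/mol higher, in electronic energy in the gas phase. For the remaining level, with B3LYP-D3(BJ)/def2-SVP as the reference, ωB97X-D/6-311+G(d,p)//B3LYP-D3(BJ)/def2-SVP gives a barrier, counted from the separated molecules, that is 4.6 kcal/mol higher, in electronic energy in the gas phase. Next come the barriers themselves, starting from the level of the optimisation: on the geometries optimised at B3LYP-D3(BJ)/def2-SVP, the saddle point's and those of the minima on both sides, the barrier in electronic energy above the separated molecules in the gas phase comes to 7.4 kcal/mol at B3LYP-D3(BJ)/def2-SVP, 17.5 kcal/mol at M06-2X/def2-TZVP and 12.0 kcal/mol at ωB97X-D/6-311+G(d,p).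

The energy between the two sides remains to be stated. The level of the optimisation assigns the step a -30.3 kcal/mol reaction energy in electronic energy between the separate, relaxed molecules of the two sides at B3LYP-D3(BJ)/def2-SVP in the gas phase. A single point assigns it a -29.4 kcal/mol reaction energy in electronic energy between the separate, relaxed molecules of the two sides at M06-2X/def2-TZVP//B3LYP-D3(BJ)/def2-SVP in the gas phase. The remaining single point yields a -34.2 kcal/mol reaction energy in electronic energy between the separate, relaxed molecules of the two sides at ωB97X-D/6-311+G(d,p)//B3LYP-D3(BJ)/def2-SVP in the gas phase.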